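What can be read off the structures before any energy is asked for? The diene `[CH2:7]=[CH:4]/[CH:6]=[CH:3]/N(C)C` carries a dimethylamino group on C3, one end of its four-carbon chain, while the other end, C7, is an unsubstituted methylene. The second molecule, `C[N:1]=[O:2]`, is small: a methyl group on N1, and O2 bonded to N1 alone. In the product `C[N:1]1[CH2:7][CH:4]=[CH:6][C@@H:3](N(C)C)[O:2]1` these atoms are joined in one ring. C7-N1 forms and C3-O2 forms. C7-C4 drops to a single bond, C6-C3 drops to a single bond, and C4-C6 rises to a double bond. N1-O2 drops to a single bond. The dimethylamino group ends up on the ring carbon next to oxygen. At the transition state the reacting atoms form a ring of six atoms, and its shape is endo.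

How high is the saddle point? A sceptic cannot take a bare number here, for two things have to be known with it. From which starting point is the height counted? With which method is the energy evaluated? A convention comes before any value: what follows is electronic energy at ωB97M-V/def2-TZVP on geometries from B3LYP-D3(BJ)/def2-SVP in the gas phase wherever nothing else is named, with each barrier counted from the separated molecules.

Under that convention the calculation gives a barrier of 8.9 kcal/mol in electronic energy above the separated molecules at ωB97M-V/def2-TZVP//B3LYP-D3(BJ)/def2-SVP in the gas phase.

What does the same saddle point yield when the two molecules are counted as already associated? The answer is a barrier of 9.9 kcal/mol in electronic energy above the complex of the two partners at ωB97M-V/def2-TZVP//B3LYP-D3(BJ)/def2-SVP in the gas phase.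

How far apart do the two zeros lie at the method that produced the geometries? There, counted from the complex of the two partners the barrier in electronic energy at B3LYP-D3(BJ)/def2-SVP in the gas phase is 4.0 kcal/mol higher than counted from the separated molecules. One caution: in a basis of this size each partner borrows the other's basis functions once the two are close, which lowers the complex and the transition state by a few kcal/mol against the separated molecules (basis-set superposition).

Now the starting point is held at the separated molecules, the geometries are kept, and only the method is exchanged. What does each one return? Side by side, the barrier in electronic energy above the separated molecules in the gas phase, always with the saddle point and the minima on both sides as optimised at B3LYP-D3(BJ)/def2-SVP, comes to -0.4 kcal/mol at B3LYP-D3(BJ)/def2-SVP, 4.7 kcal/mol at M06-2X/6-31G(d), 7.8 kcal/mol at M06-2X/def2-TZVP, 8.3 kcal/mol at ωB97X-D/def2-TZVP and 8.9 kcal/mol at ωB97M-V/def2-TZVP.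

What are these values as shifts against the method of the geometries? For one of them, set against B3LYP-D3(BJ)/def2-SVP, M06-2X/6-31G(d)//B3LYP-D3(BJ)/def2-SVP raises the barrier, counted from the separated molecules, by 5.2 kcal/mol, both in electronic energy in the gas phase. With the other basis for that functional, set against B3LYP-D3(BJ)/def2-SVP, M06-2X/def2-TZVP//B3LYP-D3(BJ)/def2-SVP raises the barrier, counted from the separated molecules, by 8.3 kcal/mol, both in electronic energy in the gas phase. For a further functional, set against B3LYP-D3(BJ)/def2-SVP, ωB97X-D/def2-TZVP//B3LYP-D3(BJ)/def2-SVP raises the barrier, counted from the separated molecules, by 8.8 kcal/mol, both in electronic energy in the gas phase.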